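`CC(C)/[CH:2]=[S+:1]/[O-:9].C[C:7](C1CC1)=[CH2:5]`

Only one group differs between these two reactions: the group on C7 of the alkene is cyclopropyl in one member and methoxy in the other. The cyclopropyl member is drawn as `CC(C)/[CH:2]=[S+:1]/[O-:9].C[C:7](C1CC1)=[CH2:5]>>CC(C)[C@@H:2]1[S:1][O:9][CH2:5][C@@:7]1(C)C1CC1`. Its alkene is `C=C(C)C1CC1`, and the methoxy member has `C=C(C)OC` in that place, while the partner in both is `CC(C)/C=[S+]/[O-]`.

Before any number, what do the drawings settle? Two bonds form, C2-C7 and O9-C5, and the product holds a ring of five atoms. C2-S1 drops to a single bond and C7-C5 drops to a single bond. C7 gains a bond in this step, and the varied group sits on C7 itself, directly on a reacting atom. The methyl group on C7 stays the same in both members.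

The drawings leave the real questions open. How high is the barrier in each member? Does the group on C7 act on the bond at that carbon alone, or on O9-C5 as well? Where does charge sit, and where does each step end?

An energy needs its terms stated. The setting, unless another is named: electronic energy, ωB97M-V/def2-TZVP//B3LYP-D3(BJ)/def2-SVP, the gas phase, with a barrier measured from the separated molecules. For the barriers themselves, in the calculation going from the methoxy member to the cyclopropyl member lowers the barrier in electronic energy above the separated molecules at ωB97M-V/def2-TZVP//B3LYP-D3(BJ)/def2-SVP in the gas phase by 6.4 kcal/mol, from 29.9 kcal/mol to 23.5 kcal/mol.

A pair of barriers describes neither transition state, so each has to be examined in turn. The group stands on C7, and the bond to ask about is C2-C7, with O9-C5 as its partner in the ring closure. How far has each of them come? The charges are IAO charges and the bond orders are of Wiberg's kind, in the IAO basis, at B3LYP-D3(BJ)/def2-SVP. At the transition state of the methoxy member, O9-C5 and C2-C7 are about equally far along, and O9-C5 and C2-C7 are about equally far along at the transition state of the cyclopropyl member. Setting the pair side by side, the two members are about the same in the mean share of their change in bond order that the two forming bonds have made, the charge on C2, the charge on O9 and the synchronicity, all at the transition state.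

That leaves the two alkene carbons to inspect. C7 carries the varied group. What charge does it hold at the saddle point? The charge on C7 at the transition state of the methoxy member, 0.17 e, is more positive than that at the transition state of the cyclopropyl member, -0.01 e. And what of C5, the other end of the alkene, the atom that receives O9? The charge on C5 at the transition state of the methoxy member, -0.23 e, is more negative than that at the transition state of the cyclopropyl member, -0.19 e.

Where does each step end, once the ring has closed? The reaction energy in electronic energy between the separate, relaxed molecules of the two sides at ωB97M-V/def2-TZVP//B3LYP-D3(BJ)/def2-SVP in the gas phase for the methoxy member, -26.6 kcal/mol, is higher than that for the cyclopropyl member, -32.1 kcal/mol.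

One check remains for a sceptic: does the contrast in barriers appear at the level used for the geometries as well? There, the barrier in electronic energy above the separated molecules at B3LYP-D3(BJ)/def2-SVP in the gas phase for the methoxy member, 17.2 kcal/mol, is higher than that for the cyclopropyl member, 11.8 kcal/mol.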